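In `Fc1ccccc1[C:3]#[N+:9][CH2-:7].C[N:5]=[CH2:6]>>C[N:5]1[CH2:7][N:9]=[C:3](c2ccccc2F)[CH2:6]1`, the bonds to be made are C3-C6 and C7-N5, and C6-N5 drops to a single bond while C3-N9 drops from a triple to a double bond. As drawn, from left to right, this step is a 1,3-dipolar cycloaddition of a nitrile ylide to an imine. Partner A is `[CH2-:7][N+:9]#[C:3]c1ccccc1F`, which bears C3, C7 and N9, and partner B is `[CH2:6]=[N:5]C`, which bears N5 and C6. The fluorophenyl group stands on C3 and the methyl group on N5, whereas C6 and C7 are methylene ends. The drawn product holds a five-membered ring. Going round, it runs N5, C7, N9, C3, C6.

Do the two new bonds grow in one event, or does one precede the other? Where on the path does the saddle point lie, and which partner gives electrons to the other? What does it cost to bend each partner into shape, and how high is the resulting barrier?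

In what follows, the charges are IAO charges and the bond orders are of Wiberg's kind, in the IAO basis, at B3LYP-D3(BJ)/def2-SVP. On the question of timing, the path has a single stage, and along the path C3-C6 and C7-N5 change together. The optimised saddle structure has 2.31 Å for C3-C6 and 2.40 Å for C7-N5 at the transition state. The finished ring has C3-C6 at 1.52 Å at the product end of the path and C7-N5 at 1.46 Å.

How far have the new bonds come at the saddle point? The calculation finds a C3-C6 bond order of 0.29 at the transition state and a C7-N5 bond order of 0.22, and on average the two forming bonds stand at 25% of their change in bond order. Alongside them stand a C6-N5 bond order of 1.70 and a C7-N9 bond order of 1.52. The same structure carries a synchronicity of 0.87 at the transition state. The transition state is early.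

Which partner gives electrons? Partner A has given up 0.13 e of charge at the transition state, and partner B has taken up 0.13 e of charge at the transition state. Do the frontier orbitals single out a direction? The gap from the HOMO of partner A to the LUMO of partner B at B3LYP-D3(BJ)/def2-SVP, 5.2 eV, and the gap from the HOMO of partner B to the LUMO of partner A at B3LYP-D3(BJ)/def2-SVP, 5.1 eV, are about the same.

For the energies now needed, energies are given in electronic energy at B3LYP-D3(BJ)/def2-TZVP//B3LYP-D3(BJ)/def2-SVP in the gas phase and a barrier is counted from the separated molecules, unless something else is named. What does the bending cost? The electronic distortion energy of partner B at B3LYP-D3(BJ)/def2-SVP in the gas phase, 4.5 kcal/mol, is smaller than that of partner A, 11.4 kcal/mol. Against that cost stands an electronic interaction energy of -14.1 kcal/mol between the two distorted partners at the transition state at B3LYP-D3(BJ)/def2-SVP in the gas phase.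

How high is the climb? As computed, with the saddle point and the minima on both sides kept as optimised at B3LYP-D3(BJ)/def2-SVP, the barrier in electronic energy above the separated molecules in the gas phase comes to 4.0 kcal/mol at M06-2X/6-311+G(d,p), 4.5 kcal/mol at ωB97M-V/def2-TZVP and 3.7 kcal/mol at B3LYP-D3(BJ)/def2-TZVP. The step ends, in the calculation, with a reaction energy that comes to -59.8 kcal/mol between the separate, relaxed molecules of the two sides, in electronic energy at B3LYP-D3(BJ)/def2-TZVP//B3LYP-D3(BJ)/def2-SVP in the gas phase. B3LYP-D3(BJ)/def2-TZVP puts this step's reaction energy too high: on the same geometries ωB97M-V/def2-TZVP gives -70.6 kcal/mol.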